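Bonds to break and make in `CO[C:3]1=[C:2](C)[CH2:1][C:4](=O)[O:7][CH2:8]1>>CO[C:3]([C:2](C)=[CH2:1])=[CH2:8].O=[C:4]=[O:7]`: C1-C4 and C8-O7 break, and these are the two single bonds that hold the ring shut on either side of the ester group. No bond forms between atoms that were apart at the start. Every other change is a change of order: C1-C2, C3-C8 and O7-C4 each rise to a double bond, and C2-C3 drops to a single bond.

Note to self: walk round the reactant, `CO[C:3]1=[C:2](C)[CH2:1][C:4](=O)[O:7][CH2:8]1`, atom by atom. It is a six-membered ring of five carbons and one oxygen, a cyclic ester. C1 is a methylene joined to C2 and to the carbonyl carbon C4. C4 carries its outer carbonyl oxygen and is joined to the ring oxygen O7. O7 is joined to the methylene C8, and C8 is joined to C3. C2 and C3 share the one carbon-carbon double bond of the ring; C2 bears a methyl group and C3 bears a methoxy group.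

Now cut the ring at C1-C4 and C8-O7. It falls into two fragments. One is C4 with its two oxygens, which is carbon dioxide, `O=C=O`. The other is the four-carbon chain C1, C2, C3, C8, with C2 and C3 in the middle. That chain is the diene `[CH2:1]=[C:2](C)[C:3](=[CH2:8])OC`: C1 and C8 are its methylene ends, the methyl group stays on C2 and the methoxy group stays on C3.

Bookkeeping for the electrons: three bonding pairs shift round the ring, the two from the broken single bonds and the one from the ring double bond, and they end up as three new double bonds. The methyl and methoxy groups are spectators, and the outer carbonyl oxygen on C4 is drawn double on both sides.

How high is the barrier to this cleavage?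

Each number in a solvent rests on single points at the gas-phase geometries, in electronic energy at B3LYP-D3(BJ)/def2-SVP, and is set against the gas phase; the barrier is counted from the minimum at the reactant end of the path; up to 0.5 kcal/mol counts as about the same.

For this loss of carbon dioxide the calculation finds a barrier of 37.9 kcal/mol in the gas phase.

For acetonitrile, the conductor-like model lowers the barrier by 4.0 kcal/mol; SMD lowers it by 3.4 kcal/mol.

For toluene, the conductor-like model lowers the barrier by 2.1 kcal/mol; SMD lowers it by 1.5 kcal/mol.

In the conductor-like model the barrier comes out 1.9 kcal/mol lower in acetonitrile than in toluene.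

Charges are IAO charges.

The labelled atoms are C1, C2, C3, C4, O7 and C8 of the ring as drawn: at them C1-C4 and C8-O7 break, C1-C2, C3-C8 and O7-C4 rise to double bonds, and C2-C3 drops to a single bond.

Signs aside, the labelled atoms bear 0.31 e more charge at the transition state than at the reactant end of the path.

Of every 100 steps computed alike whose labelled atoms bear over 0.10 e more charge, signs aside, at the transition state, acetonitrile in the conductor-like model lowers the barrier in 64, leaves it about the same in 20 and raises it in 16: this step is one of the 64 with the lower barrier; in SMD acetonitrile lowers this step's barrier.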